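In `c1ccc(C[n:7]2[n:2][n:6][c:3](-c3ccccc3)[n:1]2)cc1>>c1ccc(C[N-:7][N+:1]#[C:3]c2ccccc2)cc1.[N:2]#[N:6]`, two bonds have to break, C3-N6 and N7-N2, and no bond forms between atoms that are apart in the reactant. The other two changes lie in bond order: C3-N1 is drawn as a triple bond in `[C:3](#[N+:1][N-:7]Cc1ccccc1)c1ccccc1`, and N2-N6 is the triple bond of `[N:2]#[N:6]`. The reactant `c1ccc(C[n:7]2[n:2][n:6][c:3](-c3ccccc3)[n:1]2)cc1` is a tetrazole, a five-membered ring of four nitrogens and one carbon, and the ring runs N7, N2, N6, C3, N1 and back to N7. C3 bears the phenyl group, and N7 bears the benzyl group through its methylene carbon. N2 and N6 carry no substituent and stand next to each other, between N7 on one side and C3 on the other. Cutting N7-N2 and C3-N6 therefore takes exactly these two atoms out of the ring as one unit. What remains is an open chain: the phenyl group on C3, then N1, then N7, then the benzyl group. N1 is the middle atom of that chain and is drawn with a positive formal charge. N7 is drawn with a negative formal charge, and C3 has two neighbours, N1 and the phenyl carbon. Read from right to left, the arrow joins C3 and N7, the two ends of the three-atom chain, to N6 and N2, the two ends of dinitrogen. Read from left to right, one ring opens into two molecules, a nitrile imine and dinitrogen. How high is the barrier to this ring opening?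

No structure was relaxed in a solvent: each number there rests on single points at the gas-phase geometries and is set against the gas phase; energies are electronic, at B3LYP-D3(BJ)/def2-SVP, the barrier counted from the minimum at the reactant end of the path; 0.5 kcal/mol or less counts as about the same. For the opening of the ring, the calculation gives a barrier of 42.9 kcal/mol in the gas phase. Acetonitrile raises the barrier by 2.5 kcal/mol in the conductor-like model and raises it by 3.7 kcal/mol in SMD. N1 stays bonded to both C3 and N7 across the arrow. Toluene raises the barrier by 1.4 kcal/mol in the conductor-like model and raises it by 2.4 kcal/mol in SMD. Acetonitrile leaves the barrier 1.1 kcal/mol above where toluene leaves it, both in the conductor-like model. By charge is meant the IAO charge. As drawn, the labelled atoms are the ring atoms N1, N2, N6, N7 and C3, and at them C3-N6 and N7-N2 break, and C3-N1 and N2-N6 end as triple bonds. At the transition state the labelled atoms bear 0.47 e less charge, signs aside, than at the reactant end of the path. Of every 100 steps computed alike whose labelled atoms bear over 0.10 e less charge, signs aside, at the transition state, acetonitrile in the conductor-like model lowers the barrier in 31, leaves it about the same in 35 and raises it in 34: this step is one of the 34 with the higher barrier; in SMD acetonitrile raises this step's barrier.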